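The bonds to be made and broken between the labelled atoms stand in the reaction as drawn: `C[CH:1]=[C:9]=O.COC(OC)[CH:2]=[O:4]>>COC(OC)[C@H:2]1[C@H:1](C)[C:9](=O)[O:4]1`. The step drawn here, read from left to right, is a [2+2] cycloaddition of a ketene with a carbonyl compound to a beta-lactone. Two bonds form, C1-C2 and C9-O4, and each links an atom of one molecule to an atom of the other. None of the bonds between these atoms breaks outright: C1-C9 drops to a single bond, and C2-O4 drops to a single bond. The ketene partner is methylketene. Its two cumulated double bonds run from C1 through C9 to an oxygen that bears no label. C1 bears one methyl group and one hydrogen, whereas C9 bears no hydrogen and has just two neighbours, C1 and that oxygen. The carbonyl partner is dimethoxyacetaldehyde. C2 is its aldehyde carbon: it bears one hydrogen, is double-bonded to O4, and is attached to an acetal carbon that holds two methoxy groups and one hydrogen. That acetal carbon, its methoxy groups, the methyl group on C1 and the unlabelled oxygen on C9 stand outside the list of changing bonds. Each of the four labelled atoms belongs to two changing bonds: C1 to C1-C2 and C1-C9, C2 to C1-C2 and C2-O4, O4 to C2-O4 and C9-O4, and C9 to C9-O4 and C1-C9. The product contains a new four-membered ring of C1, C2, O4 and C9. In this lactone, C9 holds the carbonyl oxygen, C1 holds the methyl group and one hydrogen, and C2 holds the dimethoxymethyl group and one hydrogen. C1 and C2 are new stereocentres, with the configurations as drawn. Both barriers count from the separated molecules, at B3LYP-D3(BJ)/def2-SVP, with geometries and harmonic frequencies of that level, as ideal gases at 298.15 K and 1 atm each; in this class two molecules meet at the saddle point. Added here are the changes in zero-point energy and thermal enthalpy and the entropy term, which is minus the temperature times the change in entropy. 16.7 kcal/mol in electronic energy, 31.2 kcal/mol in free energy: a correction of +14.5 kcal/mol. The entropy term alone comes to +13.5 kcal/mol: at the saddle point two molecules move as one unit, and free motion has turned into vibration. Over 380 counted reactions of the class: a median of +14.2 kcal/mol, +13.6 kcal/mol to +15.1 kcal/mol for four in five; here it lies inside that range. Adding 14.2 kcal/mol to the electronic barrier of each of these reactions gave the one in free energy to within 0.9 kcal/mol in at least four cases in five: the margin to keep. 16.7 kcal/mol plus 14.2 kcal/mol makes 30.9 kcal/mol; computed: 31.2 kcal/mol; the gap, 0.3 kcal/mol, lies inside the margin.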